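In `COC(=O)c1ccc([C@@H:5]2[CH2:9][C:3](C(F)(F)F)=[N:7]2)cc1` the trifluoromethyl group sits on C3, the ring carbon doubly bonded to N7, and an aryl ring bearing an ester group at its para position sits on C5, the ring carbon singly bonded to N7. C5 also carries one hydrogen, and C9, a methylene, links C5 and C3. The whole step is drawn as `COC(=O)c1ccc([C@@H:5]2[CH2:9][C:3](C(F)(F)F)=[N:7]2)cc1>>COC(=O)c1ccc(/[CH:5]=[N:7]/[C:3](C(F)(F)F)=[CH2:9])cc1`. The ring on the left has four atoms, and the chain on the right has no ring apart from the aryl ring. Read from the drawing, C9-C5 breaks. C9-C3 rises to a double bond, N7-C5 rises to a double bond, and C3-N7 drops to a single bond. The trifluoromethyl group stays on C3 throughout, and C9 stands as a terminal methylene in the product.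

The step drawn here, read from left to right, is a four-electron ring opening of a 1-azetine.

One saddle point lies between these two structures, yet its barrier can be quoted as several numbers. How high does it stand? Does that height stay put when the bare electronic energy gives way to zero-point energy, enthalpy or free energy? How far does it move when the geometries are kept and the level of theory is changed?

Unless something else is named, an energy here is an electronic energy at ωB97M-V/def2-TZVP on geometries from B3LYP-D3(BJ)/def2-SVP in the gas phase, and a barrier is counted from the reactant at its lowest located minimum. On that footing the calculation finds a 30.5 kcal/mol barrier in electronic energy above the reactant at its lowest located minimum at ωB97M-V/def2-TZVP//B3LYP-D3(BJ)/def2-SVP in the gas phase.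

Zero-point energy comes in next, with a 28.9 kcal/mol barrier in electronic energy with zero-point energy above the reactant at its lowest located minimum at ωB97M-V/def2-TZVP//B3LYP-D3(BJ)/def2-SVP in the gas phase. Enthalpy comes next, with a 28.9 kcal/mol barrier in enthalpy above the reactant at its lowest located minimum at ωB97M-V/def2-TZVP//B3LYP-D3(BJ)/def2-SVP in the gas phase. The harmonic free energy is then a 28.9 kcal/mol barrier in free energy (harmonic, 1 atm) above the reactant at its lowest located minimum at ωB97M-V/def2-TZVP//B3LYP-D3(BJ)/def2-SVP in the gas phase. The treatment of low modes after Grimme places the entropy of each vibration between that of a harmonic oscillator and that of a free rotor, closer to the rotor the softer the vibration, while zero-point energy and enthalpy stay harmonic. That treatment yields a 28.9 kcal/mol barrier in free energy (low modes after Grimme, 1 atm) above the reactant at its lowest located minimum at ωB97M-V/def2-TZVP//B3LYP-D3(BJ)/def2-SVP in the gas phase. With the standard state changed, the harmonic treatment yields a 28.9 kcal/mol barrier in free energy (harmonic, 1 M) above the reactant at its lowest located minimum at ωB97M-V/def2-TZVP//B3LYP-D3(BJ)/def2-SVP in the gas phase. The Grimme treatment at that same standard state yields a 28.9 kcal/mol barrier in free energy (low modes after Grimme, 1 M) above the reactant at its lowest located minimum at ωB97M-V/def2-TZVP//B3LYP-D3(BJ)/def2-SVP in the gas phase. On the geometries' own footing, going from electronic energy to free energy (low modes after Grimme, 1 atm) at B3LYP-D3(BJ)/def2-SVP in the gas phase lowers the barrier, counted from the reactant at its lowest located minimum, by 1.6 kcal/mol.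

The geometries can now be held while the method and basis set change. With the saddle point and the minima on both sides kept as optimised at B3LYP-D3(BJ)/def2-SVP, the barrier in electronic energy above the reactant at its lowest located minimum in the gas phase comes to 26.2 kcal/mol at B3LYP-D3(BJ)/def2-SVP, 26.5 kcal/mol at B3LYP/6-31G(d), 25.2 kcal/mol at B3LYP-D3(BJ)/def2-TZVP, 31.3 kcal/mol at ωB97X-D/def2-TZVP and 30.5 kcal/mol at ωB97M-V/def2-TZVP. Seen from the geometries' own level, in electronic energy in the gas phase, the change from B3LYP-D3(BJ)/def2-SVP to ωB97X-D/def2-TZVP//B3LYP-D3(BJ)/def2-SVP raises the barrier, counted from the reactant at its lowest located minimum, by 5.1 kcal/mol. From the same starting point, in electronic energy in the gas phase, the change from B3LYP-D3(BJ)/def2-SVP to B3LYP/6-31G(d)//B3LYP-D3(BJ)/def2-SVP moves the barrier, counted from the reactant at its lowest located minimum, by 0.3 kcal/mol, which counts as about the same.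

The path has a reaction energy in electronic energy between the minima at the two ends of the path at B3LYP-D3(BJ)/def2-SVP in the gas phase that comes to -14.1 kcal/mol. The step has a reaction energy in electronic energy between the minima at the two ends of the path at ωB97M-V/def2-TZVP//B3LYP-D3(BJ)/def2-SVP in the gas phase that comes to -8.3 kcal/mol.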